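We begin with the groups beside the metal, on this step: `[Rh+2:4]<-1<-2<-3<-4(<-[cH]5[cH]1[cH-]4[cH]2[cH]35)([O:1]C(C(C)(C)C)=[O:2])<-[n:5]1c(c(-c2ccco2)nc2c1cc(cc2)C(=O)OC)-c1occ[cH:6]1>>[Rh+2:4]<-1<-2<-3<-45(<-[O:1]=C([OH:2])C(C)(C)C)(<-[cH]6[cH]4[cH]3[cH-]2[cH]16)<-[n:5]1c2cc(C(OC)=O)ccc2nc(c1-c1[c:6]5cco1)-c1ccco1`

The ligands of Rh4 at the start include cyclopentadienyl and pivalate, and N5 of the quinoxaline holds Rh4 too. Both geometries and energies were produced by a neural network potential named OrbMol v2. The drawing leaves it out, but at the start C6 is in contact with Rh4. A furan sits on the ring carbon beside N5, and C6 is the furan carbon next to that link, with H6 on it. A second furan occupies the neighbouring quinoxaline carbon, and a methyl ester sits on the benzene ring. The step is a carbon-hydrogen cleavage at rhodium in which a bound carboxylate takes the hydrogen. In the drawing Rh4-C6 and H6-O2 form while C6-H6 breaks.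

The forecaster saw the drawing, the type of step and a note on the start, and no number. It took the metal for a fairly electrophilic cationic rhodium centre under a bare ring, little crowded, and it counted the new five-membered metallacycle anchored by N5 as a gain. With C6 already touching Rh4 and O2 free to reach H6, it judged that much of the cost of approach had been paid, leaving a modest barrier from this minimum. It added that the electron-rich furan carbon and the electron-rich pivalate, a good internal base, both lowered the saddle point, while the cationic charge made H6 more acidic. For the energy change it weighed a strong metal-carbon bond and an oxygen-hydrogen bond against the lost carbon-hydrogen and metal-carboxylate bonds, noted that the neutral acid stayed held through its carbonyl oxygen, and settled on mild exothermicity. At the transition state it pictured a concerted proton shuttle, with the hydrogen roughly midway between C6 and O2 and the bond from Rh4 to C6 almost formed.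

Now we turn to the calculation. How far has the metal reached C6? Rh4-C6 goes from 2.48 Å through 2.18 Å in the transition state to 2.01 Å. The guess for Rh4-C6 at the saddle point, 2.16 Å, ended up 0.02 Å too short. And where is the hydrogen in flight? C6-H6 is 1.08 Å at the start and 1.31 Å in the transition state. The forecast of 1.35 Å for C6-H6 in the transition structure came out 0.04 Å too long. At the transition state H6-O2 is 1.32 Å, at the end 0.98 Å. The angle C6-H6-O2 measures 171° in the transition structure. We glance at the anchors on the metal. Rh4-N5 is 2.11 Å at the saddle point, against 2.10 Å at the start and 2.12 Å at the end, and at the start Rh4-O1 is 2.02 Å, at the transition state 2.06 Å, at the end 2.13 Å. The angle O1-Rh4-C6 measures 97° in the transition state, and the angle N5-Rh4-C6 goes from 79° in the transition state to 78° at the end.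

OrbMol v2 was fitted to ωB97M-V/def2-TZVPD; a small network trained at this level on similar steps corrected its electronic energies. The complex is a singly charged cation, taken without a counterion, and zero-point energy is missing from the electronic energies, while a hydrogen moves in this step. The barrier starts from the form with a free carboxylate arm, not from the chelate. Gas-phase electronic energy is meant, counted from the starting form. We read a climb of 10.2 kcal/mol to the saddle point. The barrier belongs to one initial conformer. The forecast of 9.0 kcal/mol for the barrier came out 1.2 kcal/mol too low. The step ends 7.0 kcal/mol below its start. On end minus start the forecaster offered -5.0 kcal/mol, which is 2.0 kcal/mol too high.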